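`C[C:4]#[N+:8][N-:7]/[CH:2]=[N:9]/c1ccc(Cl)cc1`

How close do C4 and N9 stand at the saddle point on the way to this ring, and how high does that point lie? The step as drawn is `C[C:4]#[N+:8][N-:7]/[CH:2]=[N:9]/c1ccc(Cl)cc1>>C[c:4]1[n:8][n:7][cH:2][n:9]1-c1ccc(Cl)cc1`. As drawn, from left to right, this step is a ring closure of an N-imidoyl nitrile imine to a 4H-1,2,4-triazole.

The open chain of the reactant starts at C4, which bears a methyl group, and runs through N8 and N7 to C2, which carries one hydrogen. It ends at N9, which bears a chlorophenyl group. C4 is triple-bonded to N8, N8 is drawn with a plus sign and N7 with a minus sign, and C2 is double-bonded to N9. The product holds a five-membered ring. As drawn, one bond forms, C4-N9, and none breaks. Written with localised bonds, the product also shows that C4-N8 drops to a double bond, N7-C2 rises to a double bond and C2-N9 drops to a single bond.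

Throughout, by bond order is meant the Wiberg bond order in the IAO basis, by charge the IAO charge, at B3LYP-D3(BJ)/def2-SVP. How far have the bonds along the chain moved by the saddle point, and does charge shift on C4 or N9?

Along the path from the reactant, the path has a single stage. The optimised saddle point has C4-N9 at 2.45 Å at the transition state, set against C4-N9 at 1.39 Å at the product end of the path. Its bonding shows a C4-N9 bond order of 0.19 at the transition state, and C4-N9 stands at 11% of its change in bond order. Along the chain the same structure has an N7-C2 bond order of 1.27, a C4-N8 bond order of 2.29 and a C2-N9 bond order of 1.62. The transition state is early.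

For the atoms that join, the calculation sets a charge of 0.11 e on C4 at the reactant end of the path beside a charge of 0.17 e on C4 at the transition state. At the other end of the new bond it sets a charge of -0.36 e on N9 at the reactant end of the path beside a charge of -0.35 e on N9 at the transition state.

Now the energy. What follows is free energy (low modes after Grimme, 1 atm) at ωB97M-V/def2-TZVP on geometries from B3LYP-D3(BJ)/def2-SVP in the gas phase, with each barrier counted from the minimum at the reactant end of the path, wherever nothing else is named. In the calculation, keeping the structures of the saddle point and of the minima on both sides as B3LYP-D3(BJ)/def2-SVP gave them, the barrier in free energy (low modes after Grimme, 1 atm) above the minimum at the reactant end of the path in the gas phase is 6.3 kcal/mol at B3LYP-D3(BJ)/def2-SVP, 6.6 kcal/mol at B3LYP/6-31G(d), 5.2 kcal/mol at B3LYP-D3(BJ)/6-31G(d), 5.6 kcal/mol at ωB97X-D/6-311+G(d,p) and 4.9 kcal/mol at ωB97M-V/def2-TZVP. Does a surrounding continuum move that barrier? As computed, at B3LYP-D3(BJ)/def2-SVP, in electronic energy, the SMD (solvation model based on density) continuum model of acetonitrile in place of the gas phase moves the barrier, counted from the reactant at its lowest located minimum, by 0.9 kcal/mol: the two values count as about the same. Where does the step end? The calculation places its close at a reaction energy of -52.3 kcal/mol at ωB97M-V/def2-TZVP//B3LYP-D3(BJ)/def2-SVP in the gas phase, in free energy (low modes after Grimme, 1 atm), between the minima at the two ends of the path.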